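`C[C:1](=[O:8])[N:3](c1ccncc1)[Si:5](C)(C)C>>C/[C:1]([O:8][Si:5](C)(C)C)=[N:3]\c1ccncc1`

`CCC[N:3]([C:1](C)=[O:8])[Si:5](C)(C)C>>CCC/[N:3]=[C:1](\C)[O:8][Si:5](C)(C)C`

The pair shown is made of two reactions of a single class: each time, from left to right as drawn, a 1,3-shift of a silyl group from nitrogen to oxygen.

The single change between the two structures is the group on N3: a pyridine ring in the 4-pyridyl member and a propyl chain in the propyl member. On the left-hand side of each reaction stands an acetamide whose nitrogen N3 is bonded to the carbonyl carbon C1, to the silicon Si5 of a trimethylsilyl group and to the changed group. On the right-hand side stands a trimethylsilyl imidate, with Si5 on the oxygen O8. The same bonds change in both members. Si5-O8 forms as a new bond, and Si5-N3 breaks. N3-C1 rises to a double bond, and C1-O8 drops to a single bond. The changed group is bonded directly to N3 on both sides of each reaction, so it stands on an atom whose bonds change and next to C1. In the 4-pyridyl member, N3 is bonded to the ring carbon opposite the ring nitrogen, and that nitrogen lies further off, three bonds beyond this carbon. In the propyl member, N3 is bonded to the methylene end of the chain, and the remaining two chain carbons lie further off.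

Which member has the lower, that is the more negative, reaction energy is said only for differences above 1.0 kcal/mol; reactants and products keep the structures optimised at B3LYP-D3(BJ)/def2-SVP, at whichever level their energy is computed; for both members the reaction energy is taken between the reactant and the product, each at its lowest located minimum, right-hand side less left-hand side; what is compared throughout is the electronic reaction energy in the gas phase.

The reaction energies at B3LYP/def2-SVP are -3.1 kcal/mol (the 4-pyridyl member) and 1.7 kcal/mol (the propyl member); the two differ by 4.8 kcal/mol, with the 4-pyridyl member the lower.

The 4-pyridyl member has a reaction energy of 0.8 kcal/mol at B3LYP-D3(BJ)/def2-SVP, the propyl member one of 4.5 kcal/mol; the two differ by 3.7 kcal/mol, with the 4-pyridyl member the lower.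

The difference, the propyl member's reaction energy less the 4-pyridyl member's, is what a formal exchange would cost or give: the propyl member's reaction forwards together with the 4-pyridyl member's backwards.

As the level changes, the 4-pyridyl member's reaction energy shifts by +3.9 kcal/mol, the propyl member's by +2.8 kcal/mol; with its sign, the difference is +4.8 kcal/mol before and +3.7 kcal/mol after the change, 1.1 kcal/mol apart.

For this class the count runs over 244 pairs, which draw on 171 reactions: the median shift of a reaction energy is 1.9 kcal/mol in size, the median change of a difference 0.2 kcal/mol; eight in ten differences change by 0.5 kcal/mol or less; a lower member is named at B3LYP/def2-SVP in 115 pairs; at B3LYP-D3(BJ)/def2-SVP that member stays lower in 104, gives way in none, and the call is too close in 11; this pair was itself counted for the class.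

If a pair is a new one of this class, take the difference at B3LYP-D3(BJ)/def2-SVP to be its value at B3LYP/def2-SVP: within 0.5 kcal/mol of that value eight times out of ten; in 104 of the 115 ranked pairs the lower member stays the same; single reaction energies are shifted at least twice as much, 1.9 kcal/mol against 0.2 kcal/mol in the median; agreement between the two settings is counted; the accuracy of either level is a separate matter.

This pair's own difference changes by 1.1 kcal/mol between the two settings, outside the rule's 0.5 kcal/mol; and the 4-pyridyl member keeps the lower reaction energy from B3LYP/def2-SVP to B3LYP-D3(BJ)/def2-SVP.

How often such an estimate holds was counted on some computed cases of the class; for further cases it may hold less often.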